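Look at what the forecaster had on the desk: the structures, the bonds that change, the level and the medium, and no computed number. Here is the reaction: `C[C:8]1(O)C[N:7]1[CH:3](N)[OH:1]>>C[C:8](O)(C/[N:7]=[CH:3]/N)[OH:1]`. Read the left side first. C8 sits in a three-membered ring with N7 and a ring methylene, and it bears a methyl group and a hydroxyl group. N7 is joined to C3, which bears an amino group and the hydroxyl oxygen O1. On the right the ring is open, C8 bears two hydroxyl groups, and C3 is doubly bonded to N7. So what has to happen? C8-O1 forms, C8-N7 breaks, C3-O1 breaks, and C3-N7 rises to a double bond. And what could the forecaster not see? How high the barrier is, how long any bond is at the transition state, and how far along each bond stands there.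

The forecaster reasoned that the lone pair of N7 would expel O1 from C3. The forecaster pictured O1 swinging across to C8 through a four-centred arrangement of O1, C3, N7 and C8. Such a four-centred shift should normally be costly. The opening of the three-membered ring should pay back part of that price. The amino group on C3 should ease the developing charge there, and the hydroxyl group on C8 should do the same at C8. The forecaster judged that the product would be strongly favoured. The forecaster reasoned that the barrier would come from the balance of that cost against those savings. The forecaster expected C8-N7 to be stretched well beyond its ring value at the transition state. The forecaster expected C8-O1 to be still long there, with the oxygen partway across. The forecaster concluded that both partial bonds would be about equally far along and that the transition state would be central.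

Now open the calculation. Take the bond that has to form: the path ends with a C8-O1 distance of 1.42 Å at the product end of the path. The saddle point shows a C8-O1 distance of 2.39 Å at the transition state. The forecast of 2.05 Å for C8-O1 is 0.34 Å shorter than the calculated value.

And the ring bond? The path starts from a C8-N7 distance of 1.46 Å at the reactant end of the path, and the optimised saddle point has a C8-N7 distance of 2.35 Å at the transition state. The forecast of 2.10 Å for C8-N7 is 0.25 Å shorter than the calculated value.

What about the old bond of the oxygen? Here you read a C3-O1 distance of 1.42 Å at the reactant end of the path, then a C3-O1 distance of 1.49 Å at the transition state.

How far has each bond come? For this question, the bond orders are of Wiberg's kind, in the IAO basis and the charges are IAO charges. The saddle point carries a C8-N7 bond order of 0.23 at the transition state and a C8-O1 bond order of 0.13. Beside them stand a C3-O1 bond order of 0.82 and a C3-N7 bond order of 1.14. Put as progress, C8-N7 stands at 76% of its change in bond order. For the new bond, C8-O1 stands at 13% of its change in bond order, and for the old one, C3-O1 stands at 12% of its change in bond order. C8-N7 is thus well ahead of C8-O1, against the blind forecast that the two would be about equally far along. Over the whole set, the three forming and breaking bonds have made 34% of their change in bond order on average. The blind forecast that the transition state would be central does not hold: the saddle point is early.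

What about the sequence? Along the path C8-O1 lags behind C8-N7, and along the path C8-N7 changes before C3-O1. Along the path C8-O1 and C3-O1 change together, and the path has a single stage.

Now watch the motion at the top of the path, which has a single imaginary frequency of 258i cm-1. Of the stretching of the three forming and breaking bonds in the imaginary mode, C8-O1 makes up 88%.

And the atoms? N7 carries -0.33 e on N7 at the reactant end of the path, then -0.58 e on N7 at the transition state. C8 carries 0.32 e on C8 at the reactant end of the path, then 0.40 e on C8 at the transition state.

How high is all this? One convention comes first: what follows is electronic energy at B3LYP-D3(BJ)/def2-SVP in the gas phase wherever nothing else is named, with each barrier counted from the minimum at the reactant end of the path. For the step as a whole the calculation has a reaction energy of -24.7 kcal/mol in electronic energy between the minima at the two ends of the path at B3LYP-D3(BJ)/def2-SVP in the gas phase. The climb comes out as a 51.5 kcal/mol barrier in electronic energy above the minimum at the reactant end of the path at M06-2X/def2-TZVP//B3LYP-D3(BJ)/def2-SVP in the gas phase. A second reading gives a 47.4 kcal/mol barrier in electronic energy above the minimum at the reactant end of the path at ωB97M-V/def2-TZVP//B3LYP-D3(BJ)/def2-SVP in the gas phase. Last comes a 44.7 kcal/mol barrier in electronic energy above the minimum at the reactant end of the path at B3LYP-D3(BJ)/def2-SVP in the gas phase. The blind forecast of 30.0 kcal/mol for the barrier in electronic energy above the minimum at the reactant end of the path at B3LYP-D3(BJ)/def2-SVP in the gas phase lies 14.7 kcal/mol under the calculated value.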